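Begin with what the forecaster could see, and what it could not. It had the two structures, the bonds that change, the level, the medium and the question; it had no number from the calculation. You stand in the same place now. Look at the reaction as drawn: `CO[C:2]1=[CH:8]C(=O)CCC1.FC(F)(F)[C:7](=[O:1])[O:4][OH:10]>>CO[C@@:2]12CCCC(=O)[C@@H:8]1[O:10]2.FC(F)(F)[C:7]([OH:1])=[O:4]`. The step drawn here, read from left to right, is an epoxidation of an alkene by a peracid (the Prilezhaev reaction). Partner A is `CO[C:2]1=[CH:8]C(=O)CCC1`, which bears C2 and C8, and partner B is `[O:1]=[C:7]([O:4][OH:10])C(F)(F)F`, which bears O1, H10, O4, C7 and O10.

What can you read off the drawing? The ring of partner A has six atoms. C2 carries a methoxy group and is double-bonded to C8, and C8 is joined to the ring ketone carbon. In partner B, C7 carries the trifluoromethyl group and the carbonyl oxygen O1, and it is joined to O4. O4 is joined to O10, and O10 carries H10. Which bonds must change? C2-O10 and C8-O10 form, H10-O1 forms, and O10-H10 and O10-O4 break. O10 ends up bridging C2 and C8, and H10 ends up on O1.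

How high would somebody put the barrier from this drawing alone? The forecaster reasoned that the methoxy group on C2 would push electron density through the double bond toward C8. It thought that the ring ketone would withdraw part of that density. It concluded that the alkene would be only moderately electron rich. The forecaster judged that the trifluoromethyl group would make the peracid strongly electrophilic and its leaving carboxylate very good. It reasoned that this would lower the barrier relative to a plain alkyl peracid. It inferred one figure for the barrier from these effects.

And the geometry? The forecaster expected C8-O10 to be a partially formed bond at the transition state, with a distance typical of oxygen transfers of this kind. The forecaster reasoned that O10-H10 would stay essentially intact and only slightly stretched toward O1, since the proton relay would lag behind the peroxide cleavage. The forecaster argued that trading a weak peroxide bond for two strong carbon-oxygen bonds would be strongly exothermic. It concluded that the transition state would be early, with little bond formation and the hydrogen barely moved.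

Now to the calculation. What follows is electronic energy at ωB97M-V/def2-TZVP on geometries from B3LYP-D3(BJ)/def2-SVP in the gas phase, with each barrier counted from the separated molecules, wherever nothing else is named. How far apart do the two sides lie? The calculation has a reaction energy of -46.7 kcal/mol between the separate, relaxed molecules of the two sides, in electronic energy at ωB97M-V/def2-TZVP//B3LYP-D3(BJ)/def2-SVP in the gas phase. How high is the barrier between them? One set of structures, the saddle point and the minima on both sides as optimised at B3LYP-D3(BJ)/def2-SVP, gives a barrier in electronic energy above the separated molecules in the gas phase of 3.7 kcal/mol at B3LYP-D3(BJ)/def2-SVP, 8.4 kcal/mol at B3LYP/6-31G(d), 5.6 kcal/mol at B3LYP-D3(BJ)/def2-TZVP, 13.6 kcal/mol at ωB97X-D/def2-SVP and 15.6 kcal/mol at ωB97M-V/def2-TZVP. The blind forecast of 14.0 kcal/mol for the barrier in electronic energy above the separated molecules at ωB97M-V/def2-TZVP//B3LYP-D3(BJ)/def2-SVP in the gas phase turned out 1.6 kcal/mol too low, which counts as a hit. What does it cost to bend each partner into shape? The 2.0 kcal/mol of electronic energy to distort partner A, the 24.0 kcal/mol of electronic energy to distort partner B and the electronic interaction energy of -22.3 kcal/mol between them add up to the barrier of 3.7 kcal/mol in electronic energy above the separated molecules at B3LYP-D3(BJ)/def2-SVP in the gas phase.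

What lies along the path? The path runs in two stages through a single transition state, with no minimum between them. That saddle point has a single imaginary frequency of 359i cm-1. Take the bond from O10 to C8 next. The optimised structure has a C8-O10 distance of 2.09 Å at the transition state. The forecast of 2.02 Å for C8-O10 turned out 0.07 Å too short, which counts as a hit. The other carbon belongs beside it: C2-O10 at the transition state, 2.33 Å, is longer than C8-O10, 2.09 Å. Then the hydrogen on O10. The path opens with an O10-H10 distance of 0.99 Å at the reactant end of the path, and the saddle point has an O10-H10 distance of 0.99 Å at the transition state. The forecast of 1.04 Å for O10-H10 turned out 0.05 Å too long, which counts as a hit. The peroxide bond has its own pair of numbers: an O10-O4 distance of 1.43 Å at the reactant end of the path, and then an O10-O4 distance of 1.81 Å at the transition state.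

Before you read any charge or bond order, one convention: charges are IAO charges and bond orders are Wiberg bond orders in the IAO basis, at B3LYP-D3(BJ)/def2-SVP. Which way does charge travel between the partners? The gap from the HOMO of partner B to the LUMO of partner A at B3LYP-D3(BJ)/def2-SVP, 7.7 eV, is larger than the gap from the HOMO of partner A to the LUMO of partner B at B3LYP-D3(BJ)/def2-SVP, 4.7 eV. At the saddle point, partner A has given up 0.37 e of charge at the transition state.

How far has each bond come? Take the two new bonds to O10. C8-O10 has covered 34% of the way to its product bond order at the transition state, and C2-O10 has covered 14% of the way to its product bond order. The two bonds that break come next. O10-O4 has covered 46% of the way to its product bond order, and O10-H10 has covered 2% of the way to its product bond order. That leaves the bond to O1: H10-O1 has covered 8% of the way to its product bond order. Now the whole set. The several forming and breaking bonds have made 21% of their change in bond order on average. The blind forecast that the transition state would be early holds: the saddle point is early.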